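In `CCC(=O)c1ccc([C:8]#[N+:2][S-:4])cc1.Cl[C:1]#[CH:9]>>CCC(=O)c1ccc(-[c:8]2[n:2][s:4][cH:9][c:1]2Cl)cc1`, two bonds have to be made, C8-C1 and S4-C9. As drawn, from left to right, this step is a 1,3-dipolar cycloaddition of a nitrile sulfide to an alkyne. The left side holds two molecules. One is a benzene ring with two groups para to each other: a propanoyl group, whose ketone carbon carries an ethyl chain, and the nitrile sulfide unit. In that unit C8, attached to the benzene ring, is joined by a triple bond to N2, and N2 is joined to the terminal sulfur S4; N2 carries the formal positive charge and S4 the formal negative charge. The other molecule is chloroacetylene, a two-carbon alkyne in which a triple bond joins C1 to C9, C1 bears the chlorine and C9 bears the hydrogen. The right side holds one molecule, which carries a five-membered isothiazole ring and no formal charge. Its ring path runs from C8 through N2, S4 and C9 to C1, and the new bond C8-C1 closes it. C8-N2 and C1-C9, triple bonds on the left, are ring bonds on the right. No bonded pair of atoms on the left is parted on the right. Of the two alkyne ends, the chlorine-bearing C1 is the one attached to C8, and the hydrogen-bearing C9 is the one attached to S4. The chlorine therefore stands on the ring carbon beside the aryl-bearing carbon, and the hydrogen stands on the ring carbon beside sulfur. Electronic energies in the gas phase are used throughout; one set of geometries, optimised at B3LYP-D3(BJ)/def2-SVP, serves both levels; each reaction energy is taken between the separate, relaxed molecules of the two sides. For this step the calculation gives a reaction energy of -83.9 kcal/mol at B3LYP-D3(BJ)/def2-SVP and of -81.6 kcal/mol at B3LYP-D3(BJ)/def2-TZVP; the shift is +2.3 kcal/mol. For this class (396 counted steps), the shift has a median of +3.0 kcal/mol, eight of ten from +1.8 kcal/mol to +4.3 kcal/mol; this step is among those counted and lies inside that span. With a further step of this class in hand, the class's rule gives its reaction energy at B3LYP-D3(BJ)/def2-TZVP as the one at B3LYP-D3(BJ)/def2-SVP plus 3.0 kcal/mol, allowing 1.3 kcal/mol (how far the span above reaches from its median); that margin is on the change of level alone. On this step: -83.9 kcal/mol plus 3.0 kcal/mol gives -80.9 kcal/mol; at B3LYP-D3(BJ)/def2-TZVP the calculation gives -81.6 kcal/mol, a gap of 0.7 kcal/mol, inside the margin. With the geometries unchanged, a better level, ωB97M-V/def2-TZVP, gives this step a reaction energy of -91.2 kcal/mol.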